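`CC(C)(C)/[CH:9]=[CH:8]/[CH2:1][SiH:4](C)C>>CC(C)(C)[C@H:9]([SiH:4](C)C)[CH:8]=[CH2:1]`

`C[SiH:4](C)[CH2:1]/[CH:8]=[CH:9]/c1cc(F)cc(F)c1>>C[SiH:4](C)[C@H:9](c1cc(F)cc(F)c1)[CH:8]=[CH2:1]`

One class holds both reactions shown: taken from left to right as drawn, either one is a 1,3-silyl shift of an allylsilane.

Both reactions share one frame: a dimethylsilyl group, Si4 with its two methyl groups and its hydrogen, and a three-carbon allyl chain, C1, C8 and C9. The tert-butyl member and the 3,5-difluorophenyl member each have one reactant on the left-hand side and one product, its isomer, on the right-hand side. On the left-hand side, Si4 is bonded to the methylene carbon C1, and C8 and C9 are joined by a double bond. On the right-hand side, Si4 is bonded to C9, and C1 is the methylene end of a terminal vinyl group. In both members the Si4-C9 bond forms and the Si4-C1 bond is lost; C1-C8 rises to a double bond and C8-C9 drops to a single bond. On the right-hand side C9 is a stereocentre, carrying Si4, C8, a hydrogen and the group that varies. That group is the one difference between the members: a tert-butyl group in the tert-butyl member, a 3,5-difluorophenyl group in the 3,5-difluorophenyl member. It stands on C9 on each side, directly on an atom whose bonds change.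

Both reaction energies are defined alike: the difference between the reactant and the product, each at its lowest located minimum, with the left-hand side subtracted; a difference of 1.0 kcal/mol or less is too close to call; above that, the lower reaction energy is the more negative or less positive one; the same structures, optimised at B3LYP-D3(BJ)/def2-SVP, are used for both kinds of energy, and the harmonic frequencies come from that level; the four reaction energies are computed at B3LYP-D3(BJ)/def2-SVP for the gas phase; free energy is meant at 298.15 K, with each molecule as an ideal gas at 1 atm.

The tert-butyl member has a reaction energy of 4.2 kcal/mol in electronic energy, the 3,5-difluorophenyl member one of 5.3 kcal/mol; the two differ by 1.1 kcal/mol, with the tert-butyl member the lower.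

The tert-butyl member's reaction energy in free energy amounts to 5.8 kcal/mol, the 3,5-difluorophenyl member's to 5.8 kcal/mol, one and the same value to the tenth: no lower member is named.

The difference, the 3,5-difluorophenyl member's reaction energy less the tert-butyl member's, is itself a reaction energy: that of a formal exchange, the 3,5-difluorophenyl member's reaction run forwards and the tert-butyl member's run backwards.

As the kind of energy changes, the tert-butyl member's reaction energy shifts by +1.6 kcal/mol, the 3,5-difluorophenyl member's by +0.5 kcal/mol; the difference was +1.1 kcal/mol and becomes 0.0 kcal/mol: a change of 1.1 kcal/mol.

For this class the count runs over 241 pairs, which draw on 183 reactions: the median sizes are 0.4 kcal/mol for the shift of a reaction energy and 0.4 kcal/mol for the change of a difference; in eight pairs out of ten the change stays at 0.9 kcal/mol or less; for the 133 pairs that can be ranked in electronic energy, the ranking in free energy is the same in 111, reversed in none and too close to call in 22; that count includes this pair.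

For a pair of the class that was not counted, take the difference in free energy to be its value in electronic energy: within 0.9 kcal/mol of that value eight times out of ten; of the 133 ranked pairs the ranking survives in 111; single reaction energies are shifted no more than differences in this class: 0.4 kcal/mol against 0.4 kcal/mol in the median; agreement between the two settings is counted; the accuracy of the harmonic treatment is a separate matter.

This pair: a change of 1.1 kcal/mol in the difference, outside the 0.9 kcal/mol that covers eight pairs in ten; in electronic energy the lower reaction energy belongs to the tert-butyl member; in free energy the call is too close.

How often such an estimate holds was counted on some computed cases of the class; for further cases it may hold less often.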